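The reactant `[N-:4]=[N+:6]=[N:1][C:2](=O)[CH2:9]C1OCCO1` is an acyl azide: the carbonyl carbon C2 bears the carbonyl oxygen, the azide chain through N1, and the methylene carbon C9. C9 is attached to the acetal carbon of a five-membered dioxolane ring, and that acetal carbon carries both ring oxygens and one hydrogen. The azide chain runs from N1 through N6 to N4, with a formal positive charge on N6 and a formal negative charge on N4. The reaction as drawn is `O=[C:2]([N:1]=[N+:6]=[N-:4])[CH2:9]C1OCCO1>>[N:4]#[N:6].O=[C:2]=[N:1][CH2:9]C1OCCO1`. As drawn, from left to right, this step is a Curtius rearrangement. The product side holds two molecules: dinitrogen `[N:4]#[N:6]`, made up of N4 and N6, and the isocyanate `O=[C:2]=[N:1][CH2:9]C1OCCO1`, in which N1 is bonded to C2 and C9. C9-N1 is the new bond, while C9-C2 and N1-N6 are lost. C9 passes from C2 to N1 and takes the dioxolane ring with it. C2-N1 rises to a double bond, and C2 is left with two double bonds, one to oxygen and one to N1. N6-N4, drawn double in the azide, is the triple bond of dinitrogen. Both products are drawn with no formal charges. One set of geometries, optimised at B3LYP-D3(BJ)/def2-SVP, serves both levels; the comparison is of electronic energies in the gas phase; a reaction energy is the difference between the separate, relaxed molecules of the two sides. This step's reaction energy reads -47.9 kcal/mol at B3LYP/def2-SVP and -45.8 kcal/mol at B3LYP-D3(BJ)/def2-SVP: a shift of +2.1 kcal/mol. Over 224 counted steps of this class, the median shift is +3.2 kcal/mol, with eight of ten between +2.4 kcal/mol and +3.8 kcal/mol; this step is among those counted and lies under that span. For a further step of this class, add 3.2 kcal/mol to the value at B3LYP/def2-SVP, and the result estimates its reaction energy at B3LYP-D3(BJ)/def2-SVP; the margin is 0.8 kcal/mol, as far as that span reaches from the median; that margin is on the change of level alone. For this step the rule yields -47.9 kcal/mol plus 3.2 kcal/mol, that is -44.7 kcal/mol, where B3LYP-D3(BJ)/def2-SVP gives -45.8 kcal/mol, 1.1 kcal/mol away, outside the margin. With the geometries unchanged, a better level, ωB97M-V/def2-TZVP, gives this step a reaction energy of -55.1 kcal/mol.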